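Let's take this case from the structures, and begin with the groups that sit on and next to the reacting atoms. Here is the reaction as drawn: `C/[CH:5]=[CH:6]/[CH2:8][O:4]/[CH:3]=[CH:2]/C(N)=O>>C[C@@H:5]([CH:6]=[CH2:8])[C@@H:2](C(N)=O)[CH:3]=[O:4]`. What do you see on the left? C5 carries a methyl group and stands in a double bond to C6. C6 is joined to C8, a methylene carbon, and C8 is bonded to O4. On the other side of O4 stands C3, which bears one hydrogen and a double bond to C2, and C2 carries the amide group. So you are looking at an allyl vinyl ether, with the methyl group on the outer end of the allyl part and the amide group on the outer end of the vinyl part.

Which bonds have to change? Go through the right-hand side atom by atom. The chain C2, C3, O4, C8, C6, C5 has six atoms, and C2 and C5 are its two ends. On the right those two ends are bonded to each other: C2-C5 is the new bond, and O4-C8 is lost. What becomes of the oxygen? O4 now stands in a double bond to C3, so the ether oxygen has become the oxygen of an aldehyde group, and C3 keeps its hydrogen. C8 has become the terminal carbon of a vinyl group on C5. The amide group stays on C2 and the methyl group stays on C5. You can also read off that C2 and C5 each carry four different groups in the product, and the drawing gives both a set configuration.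

What shape do the reacting atoms take on the way? In the optimised saddle point they form a ring of six atoms, a chair. How high does the path reach at that saddle point?

Each number in a solvent rests on single points at the gas-phase geometries, in electronic energy at B3LYP-D3(BJ)/def2-SVP, and is set against the gas phase; the barrier is counted from the minimum at the reactant end of the path; up to 0.5 kcal/mol counts as about the same. The calculation gives a barrier of 26.0 kcal/mol in the gas phase. For acetonitrile, the conductor-like model lowers the barrier by 1.1 kcal/mol; SMD lowers it by 0.5 kcal/mol: the second counts as about the same as in the gas phase. For toluene, the conductor-like model lowers the barrier by 0.5 kcal/mol; SMD leaves it unchanged to the tenth of a kcal/mol: both count as about the same as in the gas phase. Acetonitrile leaves the barrier 0.6 kcal/mol below where toluene leaves it, both in the conductor-like model. Charges are IAO charges. The labelled atoms are the six of the chain as drawn, C2, C3, O4, C8, C6 and C5: at them C2-C5 forms, O4-C8 breaks, C3-O4 and C8-C6 each rise to a double bond, and C2-C3 and C6-C5 each drop to a single bond. Signs aside, the labelled atoms bear 0.16 e more charge at the transition state than at the reactant end of the path. Of every 100 steps computed alike whose labelled atoms bear over 0.10 e more charge, signs aside, at the transition state, acetonitrile in the conductor-like model lowers the barrier in 64, leaves it about the same in 20 and raises it in 16: this step is one of the 64 with the lower barrier; in SMD acetonitrile leaves this step's barrier about the same.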